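Start with the two molecules as drawn. The diene `[CH2:1]=[CH:6][C:7](=[CH2:3])Cl` carries a chlorine on the inner carbon C7, with plain methylene ends at C1 and C3. The alkene partner `[CH2:8]=[C:4](Cl)C=O` has both an aldehyde group and a chlorine on C4, and its other end, C8, is an unsubstituted methylene. The bonds C1-C4 and C3-C8 form, and the product `O=C[C@@:4]1(Cl)[CH2:1][CH:6]=[C:7](Cl)[CH2:3][CH2:8]1` is a six-membered ring. In it C4 bears four non-hydrogen neighbours, and the diene's chlorine sits on the ring alkene at C7. The saddle point has a ring of six reacting atoms, exo, with the diene s-cis.

How high should the climb be? The forecaster reasoned that the aldehyde group speeds the addition. It thought that the chlorine on the diene should take back a part of that help. The carbon that ends up fully substituted was expected to make bond formation harder there, so a middling barrier was guessed. For the reaction energy, the forecaster argued that trading two pi bonds for two sigma bonds should release a lot of energy. It reasoned that the lost conjugation between aldehyde and alkene would temper this.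

A word on conventions comes before any energy: unless something else is named, an energy here is an electronic energy at ωB97M-V/def2-TZVP on geometries from B3LYP-D3(BJ)/def2-SVP in the gas phase, and a barrier is counted from the separated molecules. For this cycloaddition the calculation gives a 16.4 kcal/mol barrier in electronic energy above the separated molecules at ωB97M-V/def2-TZVP//B3LYP-D3(BJ)/def2-SVP in the gas phase. On the height of the climb, the blind forecast of 18.0 kcal/mol for the barrier in electronic energy above the separated molecules at ωB97M-V/def2-TZVP//B3LYP-D3(BJ)/def2-SVP in the gas phase was 1.6 kcal/mol too high, which counts as a hit. The ring closure itself comes with a -49.6 kcal/mol reaction energy in electronic energy between the separate, relaxed molecules of the two sides at ωB97M-V/def2-TZVP//B3LYP-D3(BJ)/def2-SVP in the gas phase. The blind forecast of -36.0 kcal/mol for the reaction energy in electronic energy between the separate, relaxed molecules of the two sides at ωB97M-V/def2-TZVP//B3LYP-D3(BJ)/def2-SVP in the gas phase was 13.6 kcal/mol too high.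

That barrier depends on where the count begins. The two partners can settle into a complex on the way, and from that starting point the same saddle point shows an 18.5 kcal/mol barrier in electronic energy above the complex of the two partners at ωB97M-V/def2-TZVP//B3LYP-D3(BJ)/def2-SVP in the gas phase.

The method matters as well: with the saddle point and the minima on both sides kept as optimised at B3LYP-D3(BJ)/def2-SVP, the barrier in electronic energy above the separated molecules in the gas phase comes to 8.4 kcal/mol at B3LYP-D3(BJ)/def2-SVP, 14.2 kcal/mol at ωB97X-D/6-311+G(d,p), 16.0 kcal/mol at ωB97X-D/def2-TZVP and 16.4 kcal/mol at ωB97M-V/def2-TZVP.

The surroundings come next. For acetonitrile, going from the gas phase to the SMD (solvation model based on density) continuum model of acetonitrile at B3LYP-D3(BJ)/def2-SVP, in electronic energy, lowers the barrier, counted from the separated molecules, by 1.5 kcal/mol. For toluene, going from the gas phase to the SMD (solvation model based on density) continuum model of toluene at B3LYP-D3(BJ)/def2-SVP, in electronic energy, moves the barrier, counted from the separated molecules, by 0.9 kcal/mol, which counts as about the same.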